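`Cc1cccc([C:8]#[N+:2][S-:1])c1.CS[C:3]#[CH:6]>>CS[c:3]1[s:1][n:2][c:8](-c2cccc(C)c2)[cH:6]1`

`Cc1cccc([C:8]#[N+:2][S-:1])c1.C[C:3]#[CH:6]>>Cc1cccc(-[c:8]2[n:2][s:1][c:3](C)[cH:6]2)c1`

The two reactions drawn here belong to one class: read from left to right, each is a 1,3-dipolar cycloaddition of a nitrile sulfide to an alkyne.

Both the methylthio member and the methyl member start from the same nitrile sulfide, a linear chain of C8, N2 and S1 with a formal positive charge on N2 and a formal negative charge on S1. C8 bears an aryl ring with a methyl group in the meta position, and this ring is common to both members. The partner in each member is a terminal alkyne, with C3 triply bonded to C6 and a hydrogen on C6. In both members two bonds form, C8-C6 and S1-C3, and no bond is drawn as breaking. The sulfur-nitrogen bond stays in place, while C8-N2 and C6-C3, triple bonds as drawn in the reactants, end up as bonds of the new ring. That ring has five atoms: S1, N2, C8, C6 and C3. The one group that is changed stands on C3, an atom that gains a bond. The methylthio member has a methylthio group there, attached through its sulfur, and the methyl member has a methyl group. Each product is an isothiazole with the aryl ring on C8, hydrogen on C6 and the varied group on C3.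

No lower barrier is named where the two lie within 1.0 kcal/mol; the kind of energy and the level stay the same throughout: electronic energy, at B3LYP-D3(BJ)/def2-SVP; the energies in both media rest on the geometries optimised in the gas phase; for either member a barrier is the height above the separated molecules. For the methylthio member the barrier in the gas phase is 5.5 kcal/mol, for the methyl member it is 8.1 kcal/mol: the methylthio member has the lower barrier, by 2.6 kcal/mol. In a conductor-like polarizable continuum model of acetonitrile one finds a barrier of 7.8 kcal/mol for the methylthio member and of 10.7 kcal/mol for the methyl member, a gap of 2.9 kcal/mol with the methylthio member as the lower. Between the gas phase and the conductor-like model of acetonitrile the two barriers move by +2.3 kcal/mol (the methylthio member) and +2.6 kcal/mol (the methyl member); taken as the methyl member's barrier less the methylthio member's, the gap is +2.6 kcal/mol in the gas phase and +2.9 kcal/mol in the conductor-like model of acetonitrile, a move of 0.3 kcal/mol. Among 383 counted pairs that 291 reactions of the class form, barriers move by 2.4 kcal/mol in the median, gaps by 0.2 kcal/mol, each taken without its sign; in eight of ten pairs the gap moves by 0.6 kcal/mol at most; of the 134 pairs with a called gap in the gas phase the order is the same in the conductor-like model of acetonitrile for 101, the other way round for none and too close to call for 33; this pair is among those counted. With a further pair of the class in view, what the gap is in the gas phase serves as the estimate in the conductor-like model of acetonitrile, and eight of ten stay within 0.6 kcal/mol of that; the barriers themselves move at least twice as far: 2.4 kcal/mol in the median against 0.2 kcal/mol; these numbers are on the change of medium alone, not on how true the continuum model is. Worked on this pair: a move of 0.3 kcal/mol, within the allowance of 0.6 kcal/mol; the methylthio member has the lower barrier in the gas phase and in the conductor-like model of acetonitrile alike: the order holds.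

How often such an estimate holds was counted on some computed cases of the class; for further cases it may hold less often.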